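`COC(OC)[C:3]1=[CH:1][C@@H:8](C)[N:5]=[N:9][CH2:6]1>>COC(OC)[C:3](/[CH:1]=[CH:8]\C)=[CH2:6].[N:5]#[N:9]`

`C[C@@H:8]1[CH:1]=[C:3](Br)[CH2:6][N:9]=[N:5]1>>C/[CH:8]=[CH:1]\[C:3](Br)=[CH2:6].[N:9]#[N:5]`

The two reactions drawn here belong to one class: read from left to right, each is a retro-Diels-Alder loss of dinitrogen from a 3,6-dihydropyridazine to a diene.

The ring stays the same in the dimethoxymethyl member and the bromo member: six atoms, in the order C3, C1, C8, N5, N9, C6. C3 and C1 share a carbon-carbon double bond, N5 and N9 share a nitrogen-nitrogen double bond, C6 is a methylene carbon, and C8 carries one hydrogen and a methyl group. Two bonds break, C8-N5 and C6-N9, and these are the two ring bonds that tie the nitrogen pair to carbon. No bond forms between atoms that were apart. The bonds that remain change their drawn order: C8-C1 rises to a double bond, C3-C6 rises to a double bond, and C1-C3 drops to a single bond, while N9-N5 ends as a triple bond. The one group that differs stands on C3: a dimethoxymethyl group in the dimethoxymethyl member, a bromine atom in the bromo member. C3 is neither end of a breaking bond. It stands next to C6, which loses its bond to N9, and next to C1, which puts it two bonds from C8. Each member gives dinitrogen and an open-chain diene that keeps the group on C3 and the methyl group on C8, with a cis C8-C1 double bond.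

The level and the medium stay the same throughout: B3LYP-D3(BJ)/def2-SVP, in the gas phase; two barriers that lie 1.0 kcal/mol or less apart count as too close to call; both kinds of energy are computed on one set of geometries, optimised at B3LYP-D3(BJ)/def2-SVP, with the harmonic frequencies from there; a barrier means, for both members, the height above the reactant at its lowest located minimum; for the free energies every molecule counts as an ideal gas at 1 atm and 298.15 K.

For the dimethoxymethyl member the barrier in electronic energy is 13.7 kcal/mol, for the bromo member it is 12.8 kcal/mol; with 0.9 kcal/mol between the two, the barriers are too close to call.

In free energy the calculation gives 12.0 kcal/mol for the dimethoxymethyl member and 10.8 kcal/mol for the bromo member: the two lie 1.2 kcal/mol apart, and the bromo member has the lower barrier.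

With the change of the kind of energy the dimethoxymethyl member's barrier moves by -1.7 kcal/mol and the bromo member's by -2.0 kcal/mol; taken as the bromo member's barrier less the dimethoxymethyl member's, the gap is -0.9 kcal/mol in electronic energy and -1.2 kcal/mol in free energy, a move of 0.3 kcal/mol.

With 315 pairs of 253 reactions of this class counted, by size, the median move is 1.8 kcal/mol for a barrier and 0.4 kcal/mol for a gap, and eight gaps of ten move by 0.7 kcal/mol or less; where the gap is called in electronic energy, in 144 pairs, the order holds in free energy in 120, turns in none and is too close to call in 24; the count takes in this pair too.

When a further pair of the class is taken up, take the gap in electronic energy as the estimate of the gap in free energy, usually to within 0.7 kcal/mol; a single barrier is another matter: its median move, 1.8 kcal/mol, is at least twice the gap's, 0.4 kcal/mol; none of these numbers says how accurate the harmonic treatment is.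

For this pair the gap's move is 0.3 kcal/mol: within the 0.7 kcal/mol that covers eight cases of ten; the order of the two is too close to call in electronic energy and called in free energy, with the bromo member the lower.

How often such an estimate holds was counted on some computed cases of the class; for further cases it may hold less often.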